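What could the forecaster see, and what not? It could see the drawn reaction `C[CH:6]1[C:3](N)([NH2:7])[CH:4]1O>>C/[CH:6]=[C:3](/N)[CH:4](O)[NH2:7]`, the level, the medium and the roster of changing bonds; it saw no number of the calculation. The reactant `C[CH:6]1[CH:4](O)[C:3]1(N)[NH2:7]` is a three-membered carbon ring made of C3, C4 and C6. C3 bears two amino groups, one of them N7, C4 bears the hydroxyl group, and C6 bears the methyl group. In the product `C/[CH:6]=[C:3](/N)[CH:4]([NH2:7])O` the ring is gone. C4-C6 breaks, C3-N7 breaks, C4-N7 forms, and C3-C6 rises to a double bond. The four reacting atoms make a ring of four at the saddle point.

What had to be guessed? The height of the barrier, two lengths, and the look of the transition state. The forecaster reasoned that the amino group staying on C3 would support that carbon by lone-pair donation when N7 departs. It reasoned that the electrons of the stretching ring bond would go toward the new double bond. The forecaster judged that giving up two single bonds in one step, with nitrogen bridging two carbons, should nevertheless cost a good deal of energy. For the geometry the forecaster pictured an even situation, and it expected both breaking bonds to be stretched to like degrees. It thought that the new bond would be made to the same degree as the old ones were undone, so it guessed a central transition state.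

Which distances does the saddle point have? The calculation gives 2.42 Å for C4-C6 and 1.77 Å for C3-N7 and 2.23 Å for C4-N7 at the transition state. Distances alone leave open how much bonding remains, and that needs a definition: by bond order is meant the Wiberg bond order in the IAO basis, by charge the IAO charge, at B3LYP-D3(BJ)/def2-SVP on the data set's geometries. With it, the calculation gives a C4-C6 bond order of 0.16 at the transition state and a C3-N7 bond order of 0.53. For the new bond it gives a C4-N7 bond order of 0.30, and for the ring bond that stays it gives a C3-C6 bond order of 1.33. How far has each bond come? On the ring bond: C4-C6 stands at 84% of its change in bond order. On the two bonds to nitrogen: C3-N7 stands at 48% of its change in bond order, and C4-N7 stands at 28% of its change in bond order. The breaking bonds are thus less evenly stretched than the forecaster expected, with C4-C6 ahead of C3-N7. The new bond lags behind both, against the guess that it would keep pace with them. On the average: the three forming and breaking bonds have made 53% of their change in bond order on average. Where does the charge sit? The calculation finds C6 with a charge of -0.35 e and C4 with a charge of 0.22 e.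

How high is the barrier, and by which convention is it counted? Here energies are given in electronic energy at B3LYP-D3/TZVP in the gas phase, unless something else is named, and a barrier is counted from the reactant as the data set optimised it on its own. The RGD1 data set reports no path followed from this saddle point at a DFT level; it assigned the saddle point to this reaction with a trained classifier; the energies, at B3LYP-D3/TZVP, are the set's own, and the bond orders and charges are ours, at B3LYP-D3(BJ)/def2-SVP on the set's geometries. The data set lists this step in the opposite direction: the side told here as the reactant is the one that it lists as the product, and the barrier told here is counted from the data set's own energies of the saddle point and of that side. The calculation gives a 66.4 kcal/mol barrier in electronic energy at B3LYP-D3/TZVP in the gas phase (above the reactant as the data set optimised it on its own). What separates the two sides? It gives a reaction energy in electronic energy at B3LYP-D3/TZVP in the gas phase (between the molecules of the two sides, each as the data set optimised it on its own) that comes to -13.8 kcal/mol. For the back reaction it gives a reverse barrier in electronic energy at B3LYP-D3/TZVP in the gas phase (above the product as the data set optimised it on its own) that comes to 80.2 kcal/mol.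

Now the verdicts, item by item. On the barrier: the blind forecast of 45.0 kcal/mol for the barrier in electronic energy at B3LYP-D3/TZVP in the gas phase (above the reactant as the data set optimised it on its own) came out 21.4 kcal/mol too low. On the ring bond: the blind forecast of 1.95 Å for C4-C6 at the transition state came out 0.47 Å too short. On the departing nitrogen: the forecast of 2.05 Å for C3-N7 came out 0.28 Å too long. On the position of the saddle point: the blind forecast that the transition state would be central holds: this is a central transition state.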